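Which bonds have to be made and broken in `O=[c:6]1[o:4][n:3][c:7](-[c:5]2ccc(Oc3ccccc3)cc2)[o:9]1>>O=[C:6]=[O:4].c1ccc(Oc2cc[c:5]([N:3]=[C:7]=[O:9])cc2)cc1`, and what is each molecule in it?

One bond has to be made, C5-N3, and three have to be broken: C5-C7, N3-O4 and C6-O9. The step drawn here, read from left to right, is a loss of carbon dioxide from a dioxazolone to an isocyanate (the Lossen type).

On the left stands one molecule, the dioxazolone `O=[c:6]1[o:4][n:3][c:7](-[c:5]2ccc(Oc3ccccc3)cc2)[o:9]1`. Its ring has five atoms and runs C6, O4, N3, C7, O9, with O9 bonded back to C6. C6 also carries a carbonyl oxygen outside the ring, so three oxygen atoms surround it. N3 has no substituent outside the ring. C7 carries an aryl group through C5, a carbon of a benzene ring. The carbon para to C5 bears an oxygen atom, and that oxygen links on to a second, unsubstituted phenyl ring.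

On the right stand two molecules. The small one, `O=[C:6]=[O:4]`, is carbon dioxide, with C6 between O4 and the former carbonyl oxygen. O4-C6 rises to a double bond. The other is the aryl isocyanate `c1ccc(Oc2cc[c:5]([N:3]=[C:7]=[O:9])cc2)cc1`. C5 passes from C7 to N3, which now has C5 on one side and C7 on the other. C7-O9 rises to a double bond, and C7 has N3 and O9 as its two neighbours. The two ring bonds among those broken, N3-O4 and C6-O9, cut the ring into two fragments: O4 with C6, and N3 with C7 and O9.

Each reaction energy is taken between the separate, relaxed molecules of the two sides; the comparison is of electronic energies in the gas phase; the geometries come from B3LYP-D3(BJ)/def2-SVP and stay the same at both levels. This step's reaction energy is -39.4 kcal/mol at B3LYP-D3(BJ)/def2-SVP and -36.2 kcal/mol at ωB97M-V/def2-TZVP: the reaction energy shifts by +3.2 kcal/mol. Within the class, over 256 counted steps, the median shift is +3.1 kcal/mol, with eight of ten between +2.8 kcal/mol and +3.5 kcal/mol; among those counted, this step lies inside that span. As to a further step of the class, add 3.1 kcal/mol to its reaction energy at B3LYP-D3(BJ)/def2-SVP to estimate the one at ωB97M-V/def2-TZVP, give or take 0.4 kcal/mol, that span's farthest reach from its median; that margin is on the change of level alone. This step by the rule: -39.4 kcal/mol plus 3.1 kcal/mol comes to -36.3 kcal/mol, against -36.2 kcal/mol at ωB97M-V/def2-TZVP, a gap of 0.1 kcal/mol, inside the margin.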